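The bonds that have to be made and broken stand in the drawing: `C=C/[CH:3]=[N+:4](/C)[O-:7].C[C:8](C(F)(F)F)=[CH2:2]>>C=C[C@H:3]1[N:4](C)[O:7][CH2:2][C@:8]1(C)C(F)(F)F`. The new bonds are C3-C8 and O7-C2. C3-N4 drops to a single bond, and C8-C2 drops to a single bond. C3 carries the vinyl group, which is still there in the product, and N4 carries a methyl group. C8 bears a methyl and a trifluoromethyl group, while C2 is the methylene end of the alkene. The formal charges on N4 and O7 are gone in the product, and a five-membered ring of C3, N4, O7, C2 and C8 has closed.

The step drawn here, read from left to right, is a 1,3-dipolar cycloaddition of a nitrone to an alkene.

The saddle point on this path has the exo shape, with methyl as the reference group on the alkene. That is one structure, yet several numbers can be quoted as its barrier. How high does it stand, in which kind of energy, and counted from where?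

The question needs a convention before it can take a number. Here the level is ωB97M-V/def2-TZVP//B3LYP-D3(BJ)/def2-SVP in the gas phase, energies are told in electronic energy and a barrier is measured from the separated molecules, save where something else is named. The calculation gives a barrier of 14.5 kcal/mol in electronic energy above the separated molecules at ωB97M-V/def2-TZVP//B3LYP-D3(BJ)/def2-SVP in the gas phase.

What happens to that figure when the kind of energy changes? Start from the bare electronic energy and add one term at a time. With the zero-point term counted in, the step has a barrier of 15.9 kcal/mol in electronic energy with zero-point energy above the separated molecules at ωB97M-V/def2-TZVP//B3LYP-D3(BJ)/def2-SVP in the gas phase.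

The enthalpy of activation is the difference in enthalpy between the transition state and the starting point of the count. For this saddle point the enthalpy entry is a barrier of 15.2 kcal/mol in enthalpy above the separated molecules at ωB97M-V/def2-TZVP//B3LYP-D3(BJ)/def2-SVP in the gas phase.

Passing on to free energy, the step shows a barrier of 29.7 kcal/mol in free energy (harmonic, 1 atm) above the separated molecules at ωB97M-V/def2-TZVP//B3LYP-D3(BJ)/def2-SVP in the gas phase. The low modes are the next choice, and here the step carries a barrier of 30.1 kcal/mol in free energy (low modes after Grimme, 1 atm) above the separated molecules at ωB97M-V/def2-TZVP//B3LYP-D3(BJ)/def2-SVP in the gas phase. The standard state is the remaining choice, with a barrier of 28.2 kcal/mol in free energy (low modes after Grimme, 1 M) above the separated molecules at ωB97M-V/def2-TZVP//B3LYP-D3(BJ)/def2-SVP in the gas phase.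

Where else can the count begin? The two partners also form a complex, a minimum at the reactant end of the path, and that minimum is a starting point of its own. From there the step has a barrier of 21.2 kcal/mol in electronic energy above the complex of the two partners at ωB97M-V/def2-TZVP//B3LYP-D3(BJ)/def2-SVP in the gas phase. The same complex, taken in free energy, gives a barrier of 23.6 kcal/mol in free energy (low modes after Grimme, 1 atm) above the complex of the two partners at ωB97M-V/def2-TZVP//B3LYP-D3(BJ)/def2-SVP in the gas phase.

What remains is where the step leads, and that is the ring of the product.

The step has a reaction energy of -20.7 kcal/mol in electronic energy between the minima at the two ends of the path at ωB97M-V/def2-TZVP//B3LYP-D3(BJ)/def2-SVP in the gas phase.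

The path shows a reaction energy of -11.6 kcal/mol in electronic energy between the minima at the two ends of the path at B3LYP-D3(BJ)/def2-SVP in the gas phase.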